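Notes for later, one step only. Start at the reactant end of the path, with the two molecules as drawn: `COC(=O)[c:3]1c(=O)o[cH:4][cH:8][cH:9]1.c1csc([CH:5]=[CH2:2])n1>>COC(=O)[C@@:3]12C(=O)O[C@@H:4]([CH:8]=[CH:9]1)[CH2:2][C@H:5]2c1nccs1`. As drawn, from left to right, this step is a Diels-Alder reaction of a 2-pyrone with an alkene.

The left partner is a six-membered ring made of C3, the ring carbonyl carbon, the ring oxygen, C4, C8 and C9. C3 carries the methyl ester group and stands next to the ring carbonyl. C4 stands next to the ring oxygen and bears a hydrogen. Written with localised double bonds, the ring has C3-C9 and C8-C4 as its two carbon-carbon double bonds, with C9-C8 as the single bond between them. The right partner is a two-carbon alkene unit: C5 carries the five-membered ring with sulfur and nitrogen, C2 is the methylene end, and C5-C2 is the double bond.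

Now the product side. C3-C5 forms and C4-C2 forms, so two new bonds. C3-C9 drops to a single bond, C8-C4 drops to a single bond, C5-C2 drops to a single bond, and C9-C8 rises to a double bond. In the product as drawn, C3 and C4 are joined by three bridges: the C9-C8 unit, the C5-C2 unit, and the unit of ring carbonyl and ring oxygen. C3 now has four carbon neighbours.

Two things are open: the place of the transition state on the path, and the timing of C3-C5 against C4-C2.

For these notes, barriers are counted from the complex of the two partners; unless something else is named they are given in electronic energy, in the gas phase, at B3LYP-D3(BJ)/def2-SVP. Also, by bond order is meant the Wiberg bond order in the IAO basis, by charge the IAO charge.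

Take the atom pairs C3-C5 and C4-C2: at 3% of the stretch of the path in which the bonds change the electronic energy at B3LYP-D3(BJ)/def2-SVP in the gas phase is 7.9 kcal/mol above the complex of the two partners, with C3-C5 at 2.81 Å (bond order 0.04), C4-C2 at 2.54 Å (0.08).

Where does the transition state lie? The transition state comes at 38% of the stretch of the path in which the bonds change. And how far have the bond changes come there? Judged by how far the bond changes have come, the transition state is early. For the height of that point, the calculation finds a barrier in electronic energy above the complex of the two partners at B3LYP-D3(BJ)/def2-SVP in the gas phase that comes to 19.2 kcal/mol. Beside it stands a barrier in electronic energy above the complex of the two partners at ωB97M-V/def2-TZVP//B3LYP-D3(BJ)/def2-SVP in the gas phase that comes to 23.2 kcal/mol.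

Which of the two new bonds has come further at the transition state? At the transition state, C3-C5 is less advanced than C4-C2.

Do the two new bonds change together or one after the other? Along the path C4-C2 changes before C3-C5. Per bond, C4-C2 reaches half of its change at 38% of the stretch of the path in which the bonds change, and C3-C5 reaches half of its change at 65% of that stretch. The path has a single stage.

Now C3-C5 and C4-C2 once more: at 75% of the stretch of the path in which the bonds change the electronic energy at B3LYP-D3(BJ)/def2-SVP in the gas phase is 6.2 kcal/mol above the complex of the two partners, with C3-C5 at 2.14 Å (bond order 0.57), C4-C2 at 1.58 Å (0.92). At 75% of that stretch the path is not yet at its end: the energy there lies 19.4 kcal/mol above the minimum at the product end of the path. The step comes out with a -13.2 kcal/mol reaction energy in electronic energy between the minima at the two ends of the path at B3LYP-D3(BJ)/def2-SVP in the gas phase. This step's reaction energy is better taken from ωB97M-V/def2-TZVP, which on the same geometries gives -21.7 kcal/mol.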